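Look at what the forecaster had on the page. The reactant is `C/[CH:5]=[CH:4]\C/[CH:7]=[CH:2]\[NH2:3]`, an open chain with an amino group at one end, and the product is `[H]/[N:3]=[CH:2]/[CH:7]1C[CH:4]1[CH2:5]C`. The bonds that must change were given along with the structures. N3-H3 breaks. C5-H3 forms. C7-C4 forms. In the drawings N3-C2 rises to a double bond, C2-C7 drops to a single bond, and C4-C5 drops to a single bond. How many atoms take part? Six: H3, N3, C2, C7, C4 and C5, and they make up the ring of the transition state. Notice also that a single methylene carbon links C7 and C4, so the new carbon-carbon bond closes a three-membered ring.

Now, what would you expect from that picture alone? The forecaster read the step as an intramolecular ene reaction, with the hydrogen on nitrogen handed across to the alkene end while the carbon-carbon bond closes. The forecaster reasoned that the short tether should make the cyclic arrangement cramped and the overlap poor, and that this should push the barrier above that of a relaxed intramolecular ene reaction. Against that, the forecaster expected the lone pair on nitrogen to make the attacking carbon nucleophilic, which should take something off the barrier again. On geometry, the forecaster expected the bond changes to run fairly evenly: the forming carbon-carbon contact should be inside a van der Waals distance yet still removed from a full bond, and the breaking bond from nitrogen to its hydrogen atom should be stretched, with that atom roughly midway on its journey. And where on the path should the saddle point lie? The forecaster reasoned that the cost of the small ring and the benefit of making the imine should roughly cancel, so the transition state was expected to be central.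

So much for the expectation; let us turn to the calculation. Geometries, bond orders and energies come from B3LYP-D3(BJ)/def2-SVP in the gas phase, and everything that follows is what this level of theory gives. Start with the geometry. The saddle point shows C5-H3 at 1.31 Å and C7-C4 at 2.05 Å and N3-H3 at 1.38 Å at the transition state. For reference, the path starts with N3-H3 at 1.02 Å at the reactant end of the path. It finishes with C7-C4 at 1.54 Å at the product end of the path.

What do the bond orders say? Take the three bonds one by one: C5-H3 has come 52% of the way from its reactant to its product Wiberg bond order at the transition state, C7-C4 has come 45% of the way from its reactant to its product Wiberg bond order, and N3-H3 has come 57% of the way from its reactant to its product Wiberg bond order. Over the set, the calculation gives a mean progress of 51% over the three forming and breaking bonds (by Wiberg bond order), along with a synchronicity of 0.94 at the transition state. On the hydrogen in flight, at the transition state N3-H3 and C5-H3 are about equally far along. As for the overall course, the path runs in one stage.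

Does the hydrogen carry much charge as it crosses? The calculation finds an IAO charge of 0.25 e on H3 at the reactant end of the path and an IAO charge of 0.20 e on H3 at the transition state.

Only now the energies. This level gives a barrier of 34.4 kcal/mol in electronic energy above the minimum at the reactant end of the path, and a reaction energy of 6.0 kcal/mol in electronic energy. At this level the step is more uphill than the forecaster expected in guessing that the ring's cost and the imine's benefit would roughly cancel.

Now you can go through the guesses one at a time. On the energy: the forecast of 38.0 kcal/mol for the barrier in electronic energy came out 3.6 kcal/mol too high. On the carbon-carbon contact: the blind forecast of 2.20 Å for C7-C4 at the transition state came out 0.15 Å too long, which counts as a hit. On the bond to the departing hydrogen: the forecast of 1.30 Å for N3-H3 came out 0.08 Å too short, which counts as a hit. On the place of the saddle point: the blind forecast that the transition state would be central holds: the transition state is central.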